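Question: for the step `C[C:4](=C\N)/[C:6](=[N:5]/N)[NH2:9]>>C/[C:4](=C\N)[N:5](N)[C-:6]=[NH2+:9]`, how does the alkenyl carbon C4 pass from C6 to N5, where on the path does the transition state lie, and how high is the barrier?

Start with the reactant as drawn, `C[C:4](=C\N)/[C:6](=[N:5]/N)[NH2:9]`. C4 is an alkenyl carbon that bears a methyl group and is doubly bonded to a carbon that carries an amino group. Its third neighbour is C6. C6 in turn carries the amino nitrogen N9 and is doubly bonded to N5, and N5 bears a further amino group. In the product, `C/[C:4](=C\N)[N:5](N)[C-:6]=[NH2+:9]`, C4 keeps its methyl group and its double bond. The bond C4-N5 forms and the bond C6-C4 breaks. C6 is left with two neighbours and a formal negative charge, and N9 is drawn with a formal positive charge. C6-N5 drops to a single bond, and C6-N9 rises to a double bond. At the transition state C4, N5 and C6 form a three-membered ring, and C6-N9 lies outside it.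

From the structures alone, the forecaster pictured the alkenyl group walking from carbon to the neighbouring nitrogen through a bridged arrangement. It reasoned that nothing in the molecule can carry away the electron pair of the old bond, so the product should lie high in energy. The forecaster concluded that the transition state would therefore come late on the path and that the barrier would be large. The forecaster argued that the amino group next to the double bond pushes density toward C4, so the bond to N5 would begin to develop before the bond to C6 is given up. The forecaster thought that no intermediate would appear, and it expected a single continuous motion through one transition state.

Now follow the path from the reactant end. Two conventions are needed for that. For the energies, barriers are counted from the minimum at the reactant end of the path; unless something else is named they are given in electronic energy, in the gas phase, at B3LYP-D3(BJ)/def2-SVP. For the bonds, by bond order is meant the Wiberg bond order in the IAO basis, by charge the IAO charge.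

The place to look on the way up is the gap between C4 and N5, set beside the bond that C4 still has to C6: at 24% of the stretch of the path in which the bonds change the electronic energy at B3LYP-D3(BJ)/def2-SVP in the gas phase is 63.5 kcal/mol above the minimum at the reactant end of the path, with C4-N5 at 1.95 Å (bond order 0.18), C6-C4 at 1.55 Å (0.91).

Next look at the same two bonds at the middle of the stretch, where C4 is held by both partners in the ring: at 50% of that stretch the energy is 75.2 kcal/mol, with C4-N5 at 1.63 Å (bond order 0.64), C6-C4 at 1.66 Å (0.65).

Where does the top of the path lie? As the calculation has it, the transition state comes at 49% of the stretch of the path in which the bonds change. On this matter of position, the blind forecast that the transition state would be late does not hold: judged by how far the bond changes have come, the transition state is central.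

Do the two bonds change one after the other? C4-N5 reaches half of its change at 43% of the stretch of the path in which the bonds change, and C6-C4 reaches half of its change at 56% of that stretch. As for the sequence, the blind forecast that C4-N5 would change before C6-C4 along the path has the numbers leaning in its favour: they put C4-N5 ahead, though not by enough on every measure for a firm call.

How many stages does the path have? The forecast that the path would run in one stage holds: the path runs in one stage.

How high is the top? The path's own level yields a barrier in electronic energy above the minimum at the reactant end of the path at B3LYP-D3(BJ)/def2-SVP in the gas phase that comes to 75.2 kcal/mol. A single-point energy on the same geometries leads to a barrier in electronic energy above the minimum at the reactant end of the path at ωB97M-V/def2-TZVP//B3LYP-D3(BJ)/def2-SVP in the gas phase that comes to 75.9 kcal/mol. Concerning the height, the blind forecast of 56.0 kcal/mol for the barrier in electronic energy above the minimum at the reactant end of the path at B3LYP-D3(BJ)/def2-SVP in the gas phase came out 19.2 kcal/mol too low.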